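`C[N:5]=[C:7]=[N:10]c1ccc(C(F)(F)F)cc1.[O:6]=[CH:8][OH:4]`

If cyclopentyl on N10 gives way to 4-(trifluoromethyl)phenyl, what becomes of the barrier and of the three bonds that change at the transition state?

The step is drawn as `C[N:5]=[C:7]=[N:10]c1ccc(C(F)(F)F)cc1.[O:6]=[CH:8][OH:4]>>C/[N:5]=[C:7](/[NH:10]c1ccc(C(F)(F)F)cc1)[O:6][CH:8]=[O:4]`. Its partners are `C[N:5]=[C:7]=[N:10]c1ccc(C(F)(F)F)cc1` and `[O:6]=[CH:8][OH:4]`. H4 passes from O4 to N10 while O6 joins C7: N10-H4 forms, C7-O6 forms and O4-H4 breaks. That is the 4-(trifluoromethyl)phenyl member. The cyclopentyl member starts from `CN=C=NC1CCCC1` and the same acid.

Where does the change sit? The varied group is bonded directly to N10, an atom that gains a bond in this step. N10 is also bonded to C7, the carbon that takes up O6.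

Does the barrier respond to the change? Unless something else is named, an energy here is an electronic energy at ωB97M-V/def2-TZVP on geometries from B3LYP-D3(BJ)/def2-SVP in the gas phase and a barrier is counted from the complex of the two partners. In the calculation, from the cyclopentyl member to the 4-(trifluoromethyl)phenyl member the barrier in electronic energy above the complex of the two partners at ωB97M-V/def2-TZVP//B3LYP-D3(BJ)/def2-SVP in the gas phase goes up by 1.5 kcal/mol, from 15.8 kcal/mol to 17.3 kcal/mol.

What has happened at N10, the atom that carries the group? The bond to read there is the one that H4 is making. N10-H4 at the transition state of the cyclopentyl member, 1.12 Å, is shorter than that bond at the transition state of the 4-(trifluoromethyl)phenyl member, 1.20 Å.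

And the bond that H4 is leaving, at the other end of its path? O4-H4 at the transition state of the 4-(trifluoromethyl)phenyl member, 1.29 Å, is shorter than that bond at the transition state of the cyclopentyl member, 1.43 Å.

By bond order is meant the Wiberg bond order in the IAO basis, at B3LYP-D3(BJ)/def2-SVP. How far has each bond come by that measure? Taking the cyclopentyl member, at the transition state of the cyclopentyl member, O4-H4 and N10-H4 are about equally far along, and N10-H4 is further along than C7-O6 at the transition state of the cyclopentyl member. Taking the other member, O4-H4 and N10-H4 are about equally far along at the transition state of the 4-(trifluoromethyl)phenyl member, and at the transition state of the 4-(trifluoromethyl)phenyl member, C7-O6 is less advanced than N10-H4.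

How do the two members stand when the three bonds are counted as a set? The mean share of their change in bond order that the three forming and breaking bonds have made at the transition state of the 4-(trifluoromethyl)phenyl member, 46%, is smaller than that at the transition state of the cyclopentyl member, 53%.

How evenly do the bonds change? The synchronicity at the transition state of the 4-(trifluoromethyl)phenyl member, 0.79, is larger than that at the transition state of the cyclopentyl member, 0.72.

Where on the path do the two saddle points stand? The transition state is central in both members.

Where does the step end? It ends at `C/[N:5]=[C:7](/[NH:10]c1ccc(C(F)(F)F)cc1)[O:6][CH:8]=[O:4]` and at `C/N=[C:7](/[NH:10]C1CCCC1)[O:6][CH:8]=[O:4]`, each with the former H4 on N10 and O6 on C7. For these two products, the reaction energy in electronic energy between the minima at the two ends of the path at ωB97M-V/def2-TZVP//B3LYP-D3(BJ)/def2-SVP in the gas phase for the cyclopentyl member, -6.2 kcal/mol, and that for the 4-(trifluoromethyl)phenyl member, -5.5 kcal/mol, are about the same.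

One bond remains: C7-O6, the contact between the acid and the carbon next to N10. How long is it in each optimised structure? C7-O6 at the transition state of the 4-(trifluoromethyl)phenyl member, 2.07 Å, is shorter than that bond at the transition state of the cyclopentyl member, 2.14 Å.

Which way does the C7-O6 distance at the transition state go with the barrier in this pair?

In this pair the lower barrier in electronic energy above the complex of the two partners at ωB97M-V/def2-TZVP//B3LYP-D3(BJ)/def2-SVP in the gas phase goes with the longer C7-O6 distance at the transition state.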